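In `Fc1cccc([C:6]2=[CH:7][C@@H:8]([B:1]3OCCO3)[CH:2]=[CH:5]2)c1>>Fc1cccc([C:6]2=[CH:5][C@H:2]([B:1]3OCCO3)[CH:8]=[CH:7]2)c1`, the bond to be broken is B1-C8 and the bond to be made is B1-C2. As drawn, from left to right, this step is a [1,5]-sigmatropic shift of a boryl group around a cyclopentadiene ring. The two sides of this step are mirror images of one molecule, which a drawing without stereo marks does not show: the step is degenerate. The reactant carries a cyclopentadiene ring of five carbons, C6, C7, C8, C2 and C5, with C6-C7 and C2-C5 drawn as its two double bonds. C8 is the one saturated ring carbon and a stereocentre: it bears a hydrogen and the boryl group through B1. That boron atom has three neighbours, C8 and two oxygens, and the oxygens close a five-membered ring with two methylene carbons. C2 is the direct ring neighbour of C8 and bears a hydrogen, as do C5 and C7. C6 bears no hydrogen; its substituent is a phenyl ring with fluorine meta to the point of attachment. Along the ring, C6 stands two bonds from C8 by way of C7 and two bonds from C2 by way of C5. In the product B1 stands on C2, which is now the saturated ring carbon and the stereocentre, bearing a hydrogen and the boryl group. C8-C7 and C5-C6 rise to double bonds, and C2-C5 and C6-C7 drop to single bonds. The geometries come from B3LYP-D3(BJ)/def2-SVP; the barriers, electronic energies in the gas phase, count from the reactant at its lowest located minimum. Between B3LYP-D3(BJ)/def2-SVP and ωB97M-V/def2-TZVP this step's barrier moves by +0.1 kcal/mol: from 13.5 kcal/mol to 13.6 kcal/mol. In its class the 92 steps computed alike have a median move of -0.7 kcal/mol; eight of ten moves range from -2.2 kcal/mol to +0.2 kcal/mol: this step lies inside that span. The steps scatter around the class's median move, -0.7 kcal/mol, by more than its size, so mind the allowance first; the barrier at ωB97M-V/def2-TZVP of a next step computed alike is estimated by its barrier at B3LYP-D3(BJ)/def2-SVP with the class's median added, give or take 1.5 kcal/mol: the sum lay that near in eight of ten or more of the steps counted. If nothing is added, this step's barrier at B3LYP-D3(BJ)/def2-SVP is 0.1 kcal/mol off the one at ωB97M-V/def2-TZVP; the class's median added gives a sum of 12.8 kcal/mol, 0.8 kcal/mol away: within the allowance; here the barrier at B3LYP-D3(BJ)/def2-SVP taken as it is lies nearer than the sum. This step is not among the 92 steps counted.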